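`Clc1ccc([N+:3]([BH3-:1])=[CH2:7])cc1`

Groups at the reacting atoms, as drawn: N3 carries a benzene ring with chlorine para to it, B1 carries three hydrogens, one of them H1, and C7 is a methylene end with two hydrogens. The reaction as drawn: `Clc1ccc([N+:3]([BH3-:1])=[CH2:7])cc1>>Clc1ccc([N:3]([BH2:1])[CH3:7])cc1`. As drawn, from left to right, this step is a hydride shift from boron to carbon in the Lewis adduct of a borane and an imine. The step starts from the Lewis adduct of the borane and the imine, and the B-N bond stays; the saddle point and the path are computed here for that adduct alone, in the gas phase. On the left side the formal charges are plus on N3 and minus on B1, in one molecule that is neutral overall. N3 has three partners there: the ring carbon, B1 and C7, with the link to C7 drawn double. B1 has four single bonds, three to hydrogen and one to N3. C7 has its two hydrogens and N3 as its partners, and no carbon group sits on it or on B1. On the right side the molecule has no formal charges. B1 is left with two hydrogens and N3, three bonds in all, and C7 is now a methyl group. The new bond is H1-C7. B1-H1 is gone: H1 passes from B1 to C7, where it stands as the third hydrogen. C7-N3 drops to a single bond. Electronic energies in the gas phase are used throughout; each reaction energy is taken between the reactant and the product, each at its lowest located minimum; the geometries come from B3LYP-D3(BJ)/def2-SVP and stay the same at both levels. At B3LYP-D3(BJ)/def2-SVP this step's reaction energy is -32.2 kcal/mol; at B3LYP-D3(BJ)/def2-TZVP it is -30.9 kcal/mol; that is a shift of +1.3 kcal/mol. For this class (108 counted steps), the shift has a median of +1.3 kcal/mol, eight of ten from +0.9 kcal/mol to +1.6 kcal/mol; among those counted, this step lies inside that span. For a further step in this class, add 1.3 kcal/mol to its reaction energy at B3LYP-D3(BJ)/def2-SVP to estimate the one at B3LYP-D3(BJ)/def2-TZVP, usually to within 0.4 kcal/mol, that span's farthest reach from its median; such a margin covers the move from one level to the other and says nothing of the error left at the second. On this step -32.2 kcal/mol plus 1.3 kcal/mol gives -30.9 kcal/mol, which is the value computed at B3LYP-D3(BJ)/def2-TZVP to the tenth; without the median shift the two values lie 1.3 kcal/mol apart.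

How often such an estimate holds was counted on some computed cases of the class; for further cases it may hold less often.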